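`c1cc([C+]([CH:8]=[CH2:7])[CH:5]=[CH2:1])co1`

Start with what hangs on the cation as drawn. The central carbon carries the formal positive charge and has three groups on it: a furan ring, joined through a ring carbon that has no bond to the oxygen, and two vinyl groups. C5 and C8 are the inner carbons of those vinyl groups; each is bonded to the central carbon and bears one hydrogen. C1 and C7 are the methylene ends, and each bears two hydrogens. None of these four labelled carbons has a substituent of its own, and the furan stands on the unlabelled carbon between C5 and C8.

The reaction as drawn is `c1cc([C+]([CH:8]=[CH2:7])[CH:5]=[CH2:1])co1>>c1cc(C2=[CH:5][CH2:1][CH2:7][CH+:8]2)co1`. The step drawn here, read from left to right, is a 4 pi electrocyclic ring closure of a pentadienyl cation.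

In the cation, C1, C5, the central carbon, C8 and C7 make one open chain, with a double bond at each end of it: C5-C1 on one side and C7-C8 on the other. The two methylene ends are the atoms that join. The C7-C1 bond forms. C7-C8 drops to a single bond, and C5-C1 drops to a single bond. In this step one bond forms and none breaks. The furan ring keeps all its bonds as drawn.

The product holds a new five-membered carbon ring, with the furan on one of its carbons. C1 and C7 are ring methylene groups bonded to each other, C5 bears a double bond to the furan-bearing carbon, and C8 bears the formal positive charge and its one hydrogen.

Electronic energies in the gas phase, barriers from the reactant at its lowest located minimum; both levels on geometries from B3LYP-D3(BJ)/def2-SVP. The barrier of this step: 16.1 kcal/mol at B3LYP-D3(BJ)/def2-SVP; 14.3 kcal/mol at ωB97M-V/def2-TZVP; the move, -1.8 kcal/mol. For that change the class's median is -2.1 kcal/mol over 87 steps computed alike; eight of ten lie between -4.3 kcal/mol and -0.3 kcal/mol; this step lies inside that span. What to allow for on a next step of this class computed alike: 2.2 kcal/mol around the barrier at B3LYP-D3(BJ)/def2-SVP with the class's median added, as in eight of ten or more of these steps. For this step the sum is 14.0 kcal/mol and the barrier at ωB97M-V/def2-TZVP 14.3 kcal/mol: 0.3 kcal/mol apart, within the allowance; without the median added the miss is 1.8 kcal/mol; this step is itself among the 87 steps counted.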